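Take the ring on the left of this reaction, `CC(C)(C)[C:4]1=[CH:5][C@H:8](C)[S:1](=O)(=O)[CH2:9]1>>CC(C)(C)[C:4](/[CH:5]=[CH:8]/C)=[CH2:9].O=[S:1]=O`, and start with what sits on it. How big is it? Going round, you meet S1, C8, C5, C4 and C9: five atoms. S1 carries two oxygens and is bonded to both C8 and C9. What sits on those two neighbours? C8 bears a methyl group and one hydrogen, and it is a stereocentre; C9 is a methylene group. So the two carbons on sulfur are different. Next along the ring, C4 carries the tert-butyl group and is joined to C9, while C5 bears one hydrogen and is joined to C8. The ring's one double bond lies between C4 and C5.

Now read across the arrow. What do you find on the right? Two molecules: an open diene, and sulfur dioxide, which holds S1 and its two oxygens. Which bonds must go? C8-S1 breaks and C9-S1 breaks, and with them both links from sulfur to carbon are lost. What becomes of the four ring carbons? They stay joined in the same sequence, C9, C4, C5, C8. C8-C5 rises to a double bond. C4-C9 rises to a double bond. C5-C4 drops to a single bond. The tert-butyl group stays on C4, now an inner carbon of the diene. The methyl group stays on C8, at one end of the diene, and C9 is the methylene end at the other. C8 is a stereocentre no longer, and its new double bond is drawn E. Do you see a new connection between two atoms? You do not: among the carbons, every change is a change of order on a link already there. All five changes belong to the same step.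

How high is the saddle point of that step?

Energies are electronic, at B3LYP-D3(BJ)/def2-SVP; the barrier is counted from the minimum at the reactant end of the path; each number in a solvent rests on single points at the gas-phase geometries and is set against the gas phase; 0.5 kcal/mol or less counts as about the same. The calculation finds a barrier of 20.5 kcal/mol in the gas phase for this ring opening. In the conductor-like model acetonitrile raises the barrier by 0.8 kcal/mol and toluene raises it by 0.5 kcal/mol: the second counts as about the same as in the gas phase. In SMD acetonitrile raises the barrier by 0.8 kcal/mol and toluene raises it by 0.5 kcal/mol: the second counts as about the same as in the gas phase. For each solvent the two continuum models, the conductor-like one and SMD, give barriers within 0.5 kcal/mol of each other. Charges are IAO charges. The labelled atoms are S1 and the four ring carbons C4, C5, C8 and C9 as drawn: C8-S1 and C9-S1 break, C8-C5 rises to a double bond, C4-C9 rises to a double bond, and C5-C4 drops to a single bond. At the transition state the labelled atoms bear 0.60 e less charge, signs aside, than at the reactant end of the path. In every 100 steps computed alike whose labelled atoms bear over 0.10 e less charge, signs aside, at the transition state, acetonitrile in the conductor-like model lowers the barrier in 31, raises it in 33 and leaves it about the same in 36: this step belongs to the 33 with the higher barrier; in SMD acetonitrile raises this step's barrier. B3LYP-D3(BJ)/def2-SVP puts this step's gas-phase barrier too low: on the same geometries ωB97M-V/def2-TZVP gives 34.4 kcal/mol.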